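The forecaster thought at once of a dipole adding across a double bond. I follow that line and take it slowly.

I set the molecules down before anything else: partner A is `[CH:1]#[N+:3][NH-:4]`, which bears C1, N3 and N4, and partner B is `[CH2:6]=[CH:7]N(C)C`, which bears C6 and C7. The whole step is `[CH:1]#[N+:3][NH-:4].CN(C)[CH:7]=[CH2:6]>>CN(C)[C@@H:7]1[CH:1]=[N:3][NH:4][CH2:6]1`. I read the drawing. C1-C7 forms. N4-C6 forms. The product is a ring of five atoms, and C7 carries the dimethylamino group.

Now the forecaster's reasoning. The forecaster pictured the amino group pushing nucleophilic character onto C6. It thought C1 the electrophilic end of the dipole and N4 the nucleophilic end. The forecaster reasoned that this pairing would put two nucleophilic ends against each other. It expected the barrier to suffer for that mismatch. The forecaster judged the dipole to be very reactive all the same. It expected bringing two molecules into one to add a further cost in free energy. For the geometry, the forecaster expected C1-C7 to be the tighter contact and N4-C6 the wider one. The forecaster thought the ring would be clearly forming while both contacts stayed well beyond bonding distance. It guessed a central transition state.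

Now I go to the computed saddle point. Geometry comes ahead of energy. I commit to C1-C7 as my opening question. The optimised structure has a C1-C7 distance of 2.47 Å at the transition state. On that contact, the forecast of 2.20 Å for C1-C7 is 0.27 Å shorter than the calculated value. Next the other new bond. Here I find an N4-C6 distance of 2.19 Å. The forecast of 2.45 Å for N4-C6 is 0.26 Å longer than the calculated value. The guess that C1-C7 would be the tighter contact does not hold: N4-C6 is the tighter one.

How far has the bonding come? I need a convention for that: bond orders are Wiberg bond orders in the IAO basis and charges are IAO charges, at B3LYP-D3(BJ)/def2-SVP. With it in hand, C1-C7 has made 26% of its change in bond order at the transition state, and N4-C6 has made 32% of its change in bond order. One more figure closes this point: on average the two forming bonds stand at 29% of their change in bond order. As for where the saddle point sits on the path, the blind forecast that the transition state would be central does not hold: the saddle point is early.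

What does it cost to reach this shape? I need the convention for energies now: energies are given in free energy (harmonic, 1 M) at M06-2X/def2-TZVP//B3LYP-D3(BJ)/def2-SVP in the gas phase, unless something else is named, and a barrier is counted from the separated molecules. I split the climb into its parts. Bending the dipole takes 17.1 kcal/mol of electronic energy to distort partner A into its transition-state shape at B3LYP-D3(BJ)/def2-SVP in the gas phase. The alkene needs 5.8 kcal/mol of electronic energy to distort partner B into its transition-state shape at B3LYP-D3(BJ)/def2-SVP in the gas phase. Against these stands an electronic interaction energy of -14.1 kcal/mol between the two distorted partners at the transition state at B3LYP-D3(BJ)/def2-SVP in the gas phase.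

I also ask which way charge moves. In the computed structure, partner B has given up 0.10 e of charge at the transition state.

Only the height remains. The calculation arrives at a barrier in free energy (harmonic, 1 M) above the separated molecules at M06-2X/def2-TZVP//B3LYP-D3(BJ)/def2-SVP in the gas phase that comes to 25.0 kcal/mol. Set against this number, the blind forecast of 24.0 kcal/mol for the barrier in free energy (harmonic, 1 M) above the separated molecules at M06-2X/def2-TZVP//B3LYP-D3(BJ)/def2-SVP in the gas phase lies 1.0 kcal/mol under the calculated value and counts as a hit.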